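What happens, bond by bond, when the ketene `O=C=CF` meets the aldehyde `O=Cc1cccc(C(F)(F)F)c1`?

Let us start with the bonds, and use the labels in `O=[C:2]=[CH:1]F.FC(F)(F)c1cccc([CH:6]=[O:9])c1>>O=[C:2]1[C@@H:1](F)[C@H:6](c2cccc(C(F)(F)F)c2)[O:9]1`. Two bonds have to form: C1-C6 and C2-O9. The bond C1-C2 drops to a single bond, and so does C6-O9. Now place the atoms. C1 is the ketene carbon that carries the fluorine and a hydrogen. C2 is the central carbon of the ketene and keeps its own oxygen. C6 is the aldehyde carbon, joined to the benzene ring with the trifluoromethyl group, and O9 is the aldehyde oxygen. Follow the connections and you go from C1 to C2, on to O9, on to C6 and back to C1, so a ring closes. The product `O=C1O[C@@H](c2cccc(C(F)(F)F)c2)[C@@H]1F` carries a four-membered ring.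

As drawn, from left to right, this step is a [2+2] cycloaddition of a ketene with a carbonyl compound to a beta-lactone.

Several questions remain open, and the drawings leave them to the calculation. Where on the path does the transition state lie? How high is it? Do C1-C6 and C2-O9 change together, or one after the other? How many stages does the path have?

To answer them, we walk along the path from the reactant end toward the product end. At each stop we look at two pairs of atoms, C1 with C6 and C2 with O9, and each pair gets a distance and a bond order. The bond orders are of Wiberg's kind, in the IAO basis. Unless something else is named, an energy here is an electronic energy at B3LYP-D3(BJ)/def2-SVP in the gas phase, and a barrier is counted from the complex of the two partners.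

Our opening stop lies in the stretch where the bonds change. Look at the distance across each pair: 2% into the stretch of the path in which the bonds change, the electronic energy at B3LYP-D3(BJ)/def2-SVP in the gas phase stands at 9.1 kcal/mol above the complex of the two partners; C1-C6 is 2.78 Å long (bond order 0.04), C2-O9 is 2.18 Å long (0.12).

Next we look for the transition state. Where does it lie? The transition state lies at 23% of the stretch of the path in which the bonds change, and judged by how far the bond changes have come, the transition state is early.

How high is that saddle point? In the calculation, the climb comes out as a 13.4 kcal/mol barrier in electronic energy above the complex of the two partners at B3LYP-D3(BJ)/def2-SVP in the gas phase. Beside it stands a 16.7 kcal/mol barrier in electronic energy above the complex of the two partners at ωB97M-V/def2-TZVP//B3LYP-D3(BJ)/def2-SVP in the gas phase.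

Now look at the same two pairs of atoms once more, at a stop just past the saddle point. 26% into the stretch of the path in which the bonds change, the electronic energy at B3LYP-D3(BJ)/def2-SVP in the gas phase stands at 13.4 kcal/mol above the complex of the two partners; C1-C6 is 2.55 Å long (bond order 0.20), C2-O9 is 1.71 Å long (0.50). The point at 26% of that stretch is not the path's end: its energy stands 45.3 kcal/mol above the minimum at the product end of the path. The calculation gives a reaction energy in electronic energy between the minima at the two ends of the path at B3LYP-D3(BJ)/def2-SVP in the gas phase that comes to -31.9 kcal/mol.

Now, do C1-C6 and C2-O9 change together, or one after the other? Along the path C1-C6 lags behind C2-O9. Each of the two new bonds can also be given its own place on the path. C2-O9 is half changed at 28% of the stretch of the path in which the bonds change, and C1-C6 is half changed at 52% of that stretch.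

One question is left: how many stages does the path have? The path runs in one stage.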